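Take the reaction as drawn: `C[CH:9]=[N+:8]=[N-:7].CC(C)(C)[C:3]#[C:4]C>>CC(C)(C)[C:3]1=[C:4](C)[N:7]=[N:8][C@H:9]1C`. Which groups sit on the reacting atoms? In the diazo partner `C[CH:9]=[N+:8]=[N-:7]`, C9 bears a methyl group and a hydrogen, and N7 is the terminal nitrogen. In the alkyne `C[C:4]#[C:3]C(C)(C)C`, C4 bears a methyl group and C3 bears the tert-butyl group. The second member uses the alkyne `C[C:4]#[C:3]C1CCCC1`, with a cyclopentyl group on C3 and everything else as before. You can see that the one change stands directly on an atom that gains a bond. C9-C3 and N7-C4 are the two bonds that form, and the product `CC1=C(C(C)(C)C)[C@H](C)N=N1` has a ring of five atoms.

What would you expect from these drawings alone? The forecaster reasoned that both groups would act alike electronically. The forecaster thought the difference would come from the room around C3. It pictured the tert-butyl group as three methyl groups on a quaternary carbon that could not rotate away from the incoming C9. It reasoned that the cyclopentyl group could turn the hydrogen on its attachment carbon toward C9. The forecaster assumed that the complex of the two partners would barely tell the two groups apart. It concluded that the cyclopentyl member would have the lower barrier, and it guessed a figure for the gap.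

Energies are given in electronic energy at ωB97M-V/def2-TZVP//B3LYP-D3(BJ)/def2-SVP in the gas phase and a barrier is counted from the complex of the two partners, unless something else is named. The blind forecast that the cyclopentyl member would have the lower barrier holds: the barrier in electronic energy above the complex of the two partners at ωB97M-V/def2-TZVP//B3LYP-D3(BJ)/def2-SVP in the gas phase for the tert-butyl member, 22.9 kcal/mol, is higher than that for the cyclopentyl member, 20.8 kcal/mol. The blind forecast of 1.5 kcal/mol for the gap by which the cyclopentyl member would lie below the other, both barriers taken in electronic energy above the complex of the two partners at ωB97M-V/def2-TZVP//B3LYP-D3(BJ)/def2-SVP in the gas phase, came out 0.6 kcal/mol too small, which counts as a hit. Read from one member to the other, the barrier in electronic energy above the complex of the two partners at ωB97M-V/def2-TZVP//B3LYP-D3(BJ)/def2-SVP in the gas phase of the tert-butyl member lies 2.1 kcal/mol above that of the cyclopentyl member.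

Now, what does each transition state look like? Take C9-C3, the forming bond on the atom that carries the varied group. C9-C3 at the transition state of the cyclopentyl member, 2.29 Å, is shorter than that bond at the transition state of the tert-butyl member, 2.35 Å. Now go to the other forming bond, at the methyl end of the alkyne. N7-C4 at the transition state of the tert-butyl member, 2.29 Å, is shorter than that bond at the transition state of the cyclopentyl member, 2.33 Å.

How far have the bonds come? Bond orders are Wiberg bond orders in the IAO basis, at B3LYP-D3(BJ)/def2-SVP, and the two members are about the same in the mean share of their change in bond order that the two forming bonds have made and the synchronicity, all at the transition state. Where on the path does the saddle point stand? The transition state is early in both members. And where does the step end? The reaction energy in electronic energy between the minima at the two ends of the path at ωB97M-V/def2-TZVP//B3LYP-D3(BJ)/def2-SVP in the gas phase for the tert-butyl member, -51.1 kcal/mol, is higher than that for the cyclopentyl member, -53.2 kcal/mol.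

Does the barrier go along with the C9-C3 distance at the transition state?

In this pair the lower barrier in electronic energy above the complex of the two partners at ωB97M-V/def2-TZVP//B3LYP-D3(BJ)/def2-SVP in the gas phase goes with the shorter C9-C3 distance at the transition state.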